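`O=c1o[cH:3][cH:4][cH:8][c:2]1F.[CH:7]#[CH:5]>>O=C1O[C@H:3]2[CH:4]=[CH:8][C@:2]1(F)[CH:7]=[CH:5]2`

`O=c1o[cH:3][cH:4][cH:8][c:2]1F.Br[C:5]#[CH:7]>>O=C1O[C@@H:3]2[CH:4]=[CH:8][C@@:2]1(F)[CH:7]=[C:5]2Br`

Taken from left to right as drawn, each of the two reactions is a Diels-Alder reaction of a 2-pyrone with an alkyne.

The single change is the atom on C5: the hydrogen member has hydrogen there, the bromo member has bromine. On the left-hand side of each reaction stands the same fluorinated pyrone, a six-membered ring made of the carbonyl carbon, the ring oxygen, C3, C4, C8 and C2, with the fluorine on C2. Beside it stands the alkyne C7-C5: acetylene in the hydrogen member, bromoacetylene in the bromo member. On the right-hand side each reaction has one molecule, a six-membered carbon ring of C2, C8, C4, C3, C5 and C7, bridged from C2 to C3 by the carbonyl carbon and the ring oxygen. Both products have two new bonds, C2-C7 and C3-C5. The triple bond C7-C5 has become a double bond. C4-C3 drops to a single bond, C2-C8 drops to a single bond, and C8-C4 rises to a double bond. The bromine stands directly on a carbon whose bonds change: on the left on the alkyne carbon C5, on the right on C5 with its new bond to C3 and its double bond to C7.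

A difference of 1.0 kcal/mol or less is too close to call; above that, the lower reaction energy is the more negative or less positive one; one definition serves both members: right-hand side less left-hand side, taken between the separate, relaxed molecules of the two sides; the reaction energies compared are electronic ones, for the gas phase; at neither level is a structure relaxed again: reactants and products stand as optimised at B3LYP-D3(BJ)/def2-SVP.

At B3LYP/def2-SVP the hydrogen member shows a reaction energy of -32.7 kcal/mol, the bromo member one of -35.0 kcal/mol, so that the bromo member lies 2.3 kcal/mol lower.

At B3LYP-D3(BJ)/def2-SVP, -38.7 kcal/mol is computed as the reaction energy of the hydrogen member, -42.7 kcal/mol as that of the bromo member; the difference comes to 4.0 kcal/mol, and the lower value belongs to the bromo member.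

Subtracting the hydrogen member's reaction energy from the bromo member's gives the energy of a formal exchange: the bromo member's reaction forwards, the hydrogen member's backwards.

On going from B3LYP/def2-SVP to B3LYP-D3(BJ)/def2-SVP the reaction energy of the hydrogen member shifts by -6.0 kcal/mol, the one of the bromo member by -7.7 kcal/mol; the difference was -2.3 kcal/mol and becomes -4.0 kcal/mol: a change of 1.7 kcal/mol.

For 550 counted pairs from 320 reactions of the class, this change of level shifts a reaction energy by 8.9 kcal/mol and the difference within a pair by 1.2 kcal/mol, median sizes; in eight pairs out of ten the difference changes by at most 2.3 kcal/mol; a lower member can be named at B3LYP/def2-SVP in 433 pairs: at B3LYP-D3(BJ)/def2-SVP the same member is lower in 377, the other in 4, and the call is too close in 52; the pairs counted for the class include this pair.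

In the case of one more pair from this class, take the difference as it stands at B3LYP/def2-SVP and use that value at B3LYP-D3(BJ)/def2-SVP: eight pairs out of ten stay within 2.3 kcal/mol; of the 433 ranked pairs the ranking survives in 377; for a single reaction energy the median shift is 8.9 kcal/mol: at least twice a difference's 1.2 kcal/mol; the 2.3 kcal/mol reflects how the differences scatter, not how accurate either level is.

In this pair the difference changes by 1.7 kcal/mol, within the rule's 2.3 kcal/mol; at B3LYP/def2-SVP as at B3LYP-D3(BJ)/def2-SVP, the lower reaction energy belongs to the bromo member.

How often such an estimate holds was counted on some computed cases of the class; for further cases it may hold less often.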